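`C=C/[C:7](N)=[C:9](/[C:8]#N)[OH:5]`

Let us start with the bonds. C7-C8 forms and C9-C8 breaks, and that is the whole of the making and breaking in this step. What does it amount to? The cyano group, whose carbon is C8, leaves C9 and ends on the neighbouring carbon C7. Here is the labelled reaction: `C=C/[C:7](N)=[C:9](/[C:8]#N)[OH:5]>>[H]/[O+:5]=[C-:9]\[C:7](N)(C=C)[C:8]#N`.

Look at the reactant, `C=C/[C:7](N)=[C:9](/[C:8]#N)[OH:5]`. C7 bears the amino group and the vinyl group, and it is drawn with a double bond to C9. C9 bears the hydroxyl oxygen O5 and the cyano carbon C8. Now look at the product, `[H]/[O+:5]=[C-:9]\[C:7](N)(C=C)[C:8]#N`. C7 has four single bonds as drawn, to the amino group, to the vinyl group, to C8 and to C9. C9 is drawn with a negative formal charge, and O5, still carrying its hydrogen, with a positive one. C9-C7 drops to a single bond, and C9-O5 rises to a double bond.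

Which atoms take part at the saddle point? C7, C8 and C9, and the reacting atoms form a ring of three atoms there.

How high is the barrier for such a shift, and how much does the number move when the level changes? You need a convention for that, so take it down now: the level is B3LYP-D3(BJ)/def2-SVP in the gas phase and the energies are given in electronic energy, unless something else is named; a barrier is counted from the minimum at the reactant end of the path.

On to the barriers, with the geometry's own level at the head of the list: on the geometries optimised at B3LYP-D3(BJ)/def2-SVP, the saddle point's and those of the minima on both sides, the barrier in electronic energy above the minimum at the reactant end of the path in the gas phase comes to 73.9 kcal/mol at B3LYP-D3(BJ)/def2-SVP, 74.5 kcal/mol at B3LYP/def2-SVP and 70.6 kcal/mol at ωB97M-V/def2-TZVP.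

And the reaction energies? With the geometry's own level, the step has a reaction energy of 56.4 kcal/mol in electronic energy between the minima at the two ends of the path at B3LYP-D3(BJ)/def2-SVP in the gas phase. Next you have a reaction energy of 57.4 kcal/mol in electronic energy between the minima at the two ends of the path at B3LYP/def2-SVP//B3LYP-D3(BJ)/def2-SVP in the gas phase. The third value is a reaction energy of 49.7 kcal/mol in electronic energy between the minima at the two ends of the path at ωB97M-V/def2-TZVP//B3LYP-D3(BJ)/def2-SVP in the gas phase.

Now the shifts of the barrier, in the same order of levels. Going from B3LYP-D3(BJ)/def2-SVP to B3LYP/def2-SVP//B3LYP-D3(BJ)/def2-SVP, in electronic energy in the gas phase, moves the barrier, counted from the minimum at the reactant end of the path, by 0.6 kcal/mol, which counts as about the same. Going from B3LYP-D3(BJ)/def2-SVP to ωB97M-V/def2-TZVP//B3LYP-D3(BJ)/def2-SVP, in electronic energy in the gas phase, lowers the barrier, counted from the minimum at the reactant end of the path, by 3.3 kcal/mol.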